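`C=[CH:2][NH:1][O:7][CH2:6]O`

Three bonds have to change as drawn for this step to happen: C2-H6 forms, C6-H6 breaks, and N1-C2 breaks. The reactant `C=[CH:2][NH:1][O:7][CH2:6]O` carries a vinyl group on N1, and N1 is joined through O7 to C6, a carbon that also bears a hydroxyl group and the hydrogen H6. The chain from C2 by way of N1 and O7 to C6 links the two carbon atoms between which H6 is passed. When H6 has arrived at C2 and N1-C2 is lost, the vinyl group leaves as ethene, `C=C`. What remains is `[H]/[N:1]=[O+:7]\[CH-:6]O`, drawn with a formal positive charge on O7, a formal negative charge on C6 and a double bond between N1 and O7. One neutral, closed-shell molecule is thus converted into a hydrocarbon and a fragment that is drawn with separated charges.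

The case is of interest here as a test of numbers. The saddle point and the minima on both sides of it were optimised once, and every further level was applied as a single point to those structures. Two questions are then open. How high is the barrier at the level that supplied the structures? By how much does the number differ when another level is applied? For the conventions of what is quoted below, the level is B3LYP-D3(BJ)/def2-SVP in the gas phase and the energies are given in electronic energy, unless something else is named; a barrier is counted from the minimum at the reactant end of the path.

With the structures held as they are, on the geometries optimised at B3LYP-D3(BJ)/def2-SVP, the saddle point's and those of the minima on both sides, the barrier in electronic energy above the minimum at the reactant end of the path in the gas phase comes to 77.1 kcal/mol at B3LYP-D3(BJ)/def2-SVP, 77.2 kcal/mol at B3LYP/def2-SVP and 87.5 kcal/mol at M06-2X/def2-TZVP. The reaction energy was treated in the same way, beginning with a 54.6 kcal/mol reaction energy in electronic energy between the minima at the two ends of the path at B3LYP-D3(BJ)/def2-SVP in the gas phase. The variant without the dispersion term is the nearest in name, and there the calculation gives a 54.0 kcal/mol reaction energy in electronic energy between the minima at the two ends of the path at B3LYP/def2-SVP//B3LYP-D3(BJ)/def2-SVP in the gas phase. As for the barrier, at B3LYP-D3(BJ)/def2-SVP, in electronic energy, the D3(BJ) dispersion term moves the barrier, counted from the minimum at the reactant end of the path, by 0.1 kcal/mol, which counts as about the same. The remaining level changes both the functional and the basis set, and for the two ends of the path it yields a 60.8 kcal/mol reaction energy in electronic energy between the minima at the two ends of the path at M06-2X/def2-TZVP//B3LYP-D3(BJ)/def2-SVP in the gas phase. For the saddle point itself, in electronic energy in the gas phase, the change from B3LYP-D3(BJ)/def2-SVP to M06-2X/def2-TZVP//B3LYP-D3(BJ)/def2-SVP raises the barrier, counted from the minimum at the reactant end of the path, by 10.4 kcal/mol.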